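`O=[C:3]=[C:4](Cl)Cl.CC(C)([Si](C)(C)C)[C:7]#[CH:6]>>CC(C)([Si](C)(C)C)[C:7]1=[CH:6][C:3](=O)[C:4]1(Cl)Cl`

`O=[C:3]=[C:4](Cl)Cl.CC(C)(c1ccoc1)[C:7]#[CH:6]>>CC(C)(c1ccoc1)[C:7]1=[CH:6][C:3](=O)[C:4]1(Cl)Cl`

The two reactions shown share their class: either one, taken from left to right as drawn, is a [2+2] cycloaddition of a ketene with an alkyne to a cyclobutenone.

One group is swapped between these two reactions: the trimethylsilyl member has a trimethylsilyl group, bonded through its silicon, where the 3-furyl member has a 3-furyl ring, a five-membered ring with one oxygen, bonded through a ring carbon. On the left-hand side of each reaction stand two molecules. One is the same ketene in both members, with the oxygen on C3 and two chlorines on C4. The other is a terminal alkyne, with its hydrogen on C6 and a quaternary carbon on C7. On the right-hand side of each stands one molecule, a four-membered ring made of C3, C4, C7 and C6, with the oxygen still on C3 and the two chlorines on C4. The right-hand side has two bonds that the left-hand side lacks: C4-C7 and C3-C6 form. The ketene's C4-C3 double bond drops to a single bond, and the C6-C7 triple bond of the alkyne is a double bond in the ring. The swapped group stands on none of these four atoms. On both sides it sits on the quaternary carbon, which carries two methyl groups and is bonded to C7. So the group is one carbon away from C7, on the alkyne at the left and on the ring at the right.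

The four numbers rest on the structures optimised at B3LYP-D3(BJ)/def2-SVP; neither the kind of energy nor the medium changes: each number is an electronic reaction energy in the gas phase; which member has the lower, that is the more negative, reaction energy is said only for differences above 1.0 kcal/mol; for both members the reaction energy is taken between the separate, relaxed molecules of the two sides, right-hand side less left-hand side.

The trimethylsilyl member's reaction energy at B3LYP-D3(BJ)/def2-SVP amounts to -62.6 kcal/mol, the 3-furyl member's to -61.5 kcal/mol; the difference comes to 1.1 kcal/mol, and the lower value belongs to the trimethylsilyl member.

For the reaction energy at ωB97M-V/def2-TZVP the calculation returns -57.5 kcal/mol for the trimethylsilyl member and -57.6 kcal/mol for the 3-furyl member; with a difference of 0.1 kcal/mol no lower member is named.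

The difference, the 3-furyl member's reaction energy less the trimethylsilyl member's, is what a formal exchange would cost or give: the 3-furyl member's reaction forwards together with the trimethylsilyl member's backwards.

The trimethylsilyl member's reaction energy shifts by +5.1 kcal/mol between B3LYP-D3(BJ)/def2-SVP and ωB97M-V/def2-TZVP; the 3-furyl member's shifts by +3.9 kcal/mol: the difference goes from +1.1 kcal/mol to -0.1 kcal/mol, a change of 1.2 kcal/mol.

For this class the count runs over 83 pairs, which draw on 74 reactions: 0.9 kcal/mol is the median size of a difference's change, 1.9 kcal/mol that of a reaction energy's shift; in eight pairs out of ten the change is 1.9 kcal/mol or less; for the 77 pairs that can be ranked at B3LYP-D3(BJ)/def2-SVP, the ranking at ωB97M-V/def2-TZVP is the same in 69, reversed in none and too close to call in 8; the pairs counted for the class include this pair.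

Looking ahead to the next pair of this class, estimate the difference at ωB97M-V/def2-TZVP by the one at B3LYP-D3(BJ)/def2-SVP; eight times out of ten the two lie within 1.9 kcal/mol; the lower member stays the lower in 69 of 77 pairs that can be ranked; one reaction energy alone shifts by 1.9 kcal/mol in the median, at least double the 0.9 kcal/mol of a difference; the counts compare one setting with the other and give no verdict on either level.

In this pair the difference changes by 1.2 kcal/mol, within the rule's 1.9 kcal/mol; the ranking that can be given at B3LYP-D3(BJ)/def2-SVP, with the trimethylsilyl member lower, is too close to call at ωB97M-V/def2-TZVP.

How often such an estimate holds was counted on some computed cases of the class; for further cases it may hold less often.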